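The question is how high the barrier of this step is and how long the two changing bonds are at the transition state. The forecaster could see the structures, the bonds that change, the level and the medium, but it could see no number of the calculation. The reaction as drawn is `c1(ccc(C#N)cc1)Nc1nccc([C@@H]([N:8](CCC[CH2:5][Br:1])C[C@@H](C)O)c2ccc(C#N)cc2)n1>>[N+:8]1([C@H](c2nc(Nc3ccc(C#N)cc3)ncc2)c2ccc(cc2)C#N)(CCC[CH2:5]1)C[C@H](O)C.[Br-:1]`. The change drawn is a displacement of bromide by an amine of the same chain, which closes a ring. In the reactant, N8 carries three carbon groups: a chain with a hydroxyl group, a four-carbon chain that ends in C5 and bromine, and a carbon bearing a cyanophenyl ring and a pyrimidine ring. N8-C5 forms and C5-Br1 breaks. The product holds a five-membered ring with a positively charged nitrogen, beside a separate bromide ion.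

The forecaster reasoned that a neutral molecule would become an ion pair and that the charges would find little stabilisation. It expected a late transition state. The forecaster reasoned that the bromide would have to move well away from C5 before the new bond repaid the charge separation. It expected C5-Br1 to be stretched substantially. It expected N8-C5 to be fairly short but clearly longer than the final bond. The forecaster thought the tether would help. It expected the short chain to bend the approach from linear at some cost in energy. The forecaster reasoned that the cyanophenyl and pyrimidine rings would weaken N8 as a nucleophile and raise the barrier. The forecaster thought the hydroxyl group could stabilise the departing bromide. It judged that the large molecule would disperse charge well. The forecaster concluded with one value for the barrier from these opposing effects.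

Behind both energies and geometries stands OrbMol v2, which is a neural network potential. The scale is gas-phase electronic energy, from the minimum on the reactant side, unless said otherwise. For this ring closure, the calculation arrives at a barrier that comes to 32.0 kcal/mol. The blind guess of 24.0 kcal/mol for the barrier lay 8.0 kcal/mol too low. The step as a whole comes with a 2.2 kcal/mol reaction energy between the minima at either end, the products staying together as an ion pair. The barrier belongs to one initial conformer.

How far have the two bonds changed at the saddle point? The Wiberg bond orders are those of GFN2-xTB. The optimised structure has N8-C5 with a bond order of 0.37 in the transition structure and C5-Br1 with a bond order of 0.48.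

Now the lengths. The computed geometries have N8-C5 of length 1.52 Å at the product end and N8-C5 at 2.00 Å at the transition state. The guess of 2.13 Å for N8-C5 ended up 0.13 Å too long. For the other changing bond, they have C5-Br1 of length 1.95 Å at the reactant end of the path and C5-Br1 at 2.59 Å at the transition state. The guess of 2.55 Å for C5-Br1 turned out 0.04 Å too short. The potential approximates ωB97M-V/def2-TZVPD. The reaction energy is uphill only because nothing solvates the ions in the gas phase: in a polar solvent such a ring closure runs downhill, to the ammonium salt.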